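The reactant `[H]/[N:3]=[CH:7]/[C:6](=[O:4])[NH:5]C` carries two nitrogen functions on a two-carbon backbone. C6 is a carbonyl carbon, doubly bonded to O4 and singly bonded to the amide nitrogen N5, which bears a methyl group and a hydrogen. Next to C6 stands C7, a carbon with one hydrogen that is doubly bonded to the imine nitrogen N3, and N3 itself carries a hydrogen. In the product `C[NH:5][NH:3][CH:7]=[C:6]=[O:4]` the methylamino group has moved. The bond N5-N3 forms and the bond N5-C6 breaks. In the drawn structures C6-C7 rises to a double bond and C7-N3 drops to a single bond. N5, C6, C7 and N3 make up a ring of four atoms at the transition state, with O4 standing outside it.

From the structures alone, the forecaster reasoned that the lone pair of N5 is tied up with the carbonyl group, so that N5 should be a poor partner for attack on N3. It thought that N3 should be a reluctant receiver as well, so that the bridged arrangement would gain no support from either side. The forecaster concluded that the barrier would lie above the thermal range. The forecaster argued that the product should be costly compared with the reactant, and it expected a late transition state for that reason. The forecaster pictured the amide as having to pyramidalise and rotate, so that N5-C6 would change before N5-N3. It expected the closure to N3 to run in one continuous motion through one transition state, so that the path would have one stage.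

Two conventions are needed for what comes next. For the energies, the level is B3LYP-D3(BJ)/def2-SVP in the gas phase and the energies are given in electronic energy, unless something else is named; a barrier is counted from the minimum at the reactant end of the path. For the bonds, the bond orders are of Wiberg's kind, in the IAO basis.

The place to look on the way from the reactant end is the top of the profile, where N5 stands between the atom it is leaving and the atom it is joining: at 32% of the stretch of the path in which the bonds change the electronic energy at B3LYP-D3(BJ)/def2-SVP in the gas phase is 91.7 kcal/mol above the minimum at the reactant end of the path, with N5-N3 at 1.81 Å (bond order 0.68), N5-C6 at 1.59 Å (0.78). The height of this point is the quantity of interest for the step, and the path yields a 91.7 kcal/mol barrier in electronic energy above the minimum at the reactant end of the path at B3LYP-D3(BJ)/def2-SVP in the gas phase. A single-point energy on the same geometries yields a 93.7 kcal/mol barrier in electronic energy above the minimum at the reactant end of the path at ωB97M-V/def2-TZVP//B3LYP-D3(BJ)/def2-SVP in the gas phase. On the height, the blind forecast of 65.0 kcal/mol for the barrier in electronic energy above the minimum at the reactant end of the path at B3LYP-D3(BJ)/def2-SVP in the gas phase was 26.7 kcal/mol too low.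

Where does this saddle point lie among the bond changes? The blind forecast that the transition state would be late does not hold: judged by how far the bond changes have come, the transition state is central.

The sequence of the two bonds to N5 is a separate matter. The forecast that N5-C6 would change before N5-N3 along the path has the numbers leaning against it: the bond orders at the transition state put N5-N3 ahead, though the lead is not wide enough on every measure for a firm call.

What remains is the far end of the path, where the thing to inspect is the distance between N5 and the carbonyl carbon and the state of the new nitrogen-nitrogen link. There, at 100% of the stretch of the path in which the bonds change the electronic energy at B3LYP-D3(BJ)/def2-SVP in the gas phase is 63.0 kcal/mol above the minimum at the reactant end of the path, with N5-N3 at 1.43 Å (bond order 1.00), N5-C6 at 2.29 Å (0.12). Regarding the course of the path as a whole, the blind forecast that the path would run in one stage holds: along the path the bonds change in one stage.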